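`Cl[C:1]#[N+:7][N-:4]c1ccccc1.COC(=O)O[CH:9]=[CH2:6]`

I start from the bonds that have to be made, C1-C9 and N4-C6, in the step `Cl[C:1]#[N+:7][N-:4]c1ccccc1.COC(=O)O[CH:9]=[CH2:6]>>COC(=O)O[C@H:9]1[C:1](Cl)=[N:7][N:4](c2ccccc2)[CH2:6]1`. Two bonds form. C9-C6 drops to a single bond. C1-N7 is drawn triple on the left and double on the right. N7-N4 is drawn single on both sides.

Now the atoms, one at a time. C1 carries the chlorine. N7 is the middle atom, joined to C1 and N4, with a formal plus charge. N4 carries the phenyl ring and a formal minus charge. In the other partner, C9 carries the oxygen of the methyl carbonate group, and C6 is the methylene end. So C1 bonds to the carbon bearing oxygen, and N4 bonds to the methylene end.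

The product holds a new ring of five atoms. I walk round it: C9 to C1, C1 to N7, N7 to N4, N4 to C6, C6 back to C9. Of these five ring bonds, C1-C9 and N4-C6 are new, and the other three are already there in the partners. The chlorine on C1, the phenyl ring on N4 and the carbonate group on C9 all stay off the ring. The formal charges on N7 and N4 are gone in the drawn product.

The step drawn here, read from left to right, is a 1,3-dipolar cycloaddition of a nitrile imine to an alkene.

I commit to C1-C9 and N4-C6 as the bonds to follow. Now I fix the terms for the numbers. Energies are given in electronic energy at B3LYP-D3(BJ)/def2-SVP in the gas phase and a barrier is counted from the complex of the two partners, unless something else is named. For the bonds, the bond orders are of Wiberg's kind, in the IAO basis and the charges are IAO charges.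

The atoms to watch are C1, C9, N4 and C6. In the calculation, at 3% of the stretch of the path in which the bonds change, the electronic energy at B3LYP-D3(BJ)/def2-SVP in the gas phase is 5.1 kcal/mol above the complex of the two partners, with C1-C9 at 2.71 Å (bond order 0.06), N4-C6 at 2.77 Å (0.05).

Where does the transition state lie? 36% of the stretch of the path in which the bonds change lies before the transition state. How high is it? The calculation gives a barrier of 7.4 kcal/mol in electronic energy above the complex of the two partners at B3LYP-D3(BJ)/def2-SVP in the gas phase. Beside it stands a barrier of 9.1 kcal/mol in electronic energy above the complex of the two partners at ωB97M-V/def2-TZVP//B3LYP-D3(BJ)/def2-SVP in the gas phase.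

How far have the bond changes come at the transition state? Judged by how far the bond changes have come at the transition state, 21% on average (under 40% early, over 60% late), the transition state is early; the per cent of the stretch says where it lies on the way, which is another measure. The path runs in two stages through a single transition state, with no minimum between them.

I keep my eye on C1-C9 and N4-C6. At 51% of the stretch of the path in which the bonds change, the electronic energy at B3LYP-D3(BJ)/def2-SVP in the gas phase is 4.9 kcal/mol above the complex of the two partners, with C1-C9 at 2.11 Å (bond order 0.45), N4-C6 at 2.29 Å (0.36). At 51% of that stretch the path is not yet at its end: the energy there lies 66.8 kcal/mol above the minimum at the product end of the path. The step carries a -61.9 kcal/mol reaction energy in electronic energy between the minima at the two ends of the path at B3LYP-D3(BJ)/def2-SVP in the gas phase.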